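In `c1cc(S[C:6]([O:2][CH2:8][CH:1]=[CH2:5])=[S:9])co1>>c1cc(S[C:6](=[O:2])[S:9][CH2:5][CH:1]=[CH2:8])co1`, the carbon C6 of the reactant bears three heteroatoms: the oxygen O2, the thiocarbonyl sulfur S9 and a further sulfur atom. That further sulfur links C6 to a furan ring, at a ring carbon that is not adjacent to the ring oxygen. O2 carries an allyl chain with hydrogens alone on its three carbons: C8 is the methylene carbon bonded to O2, C1 the inner alkene carbon and C5 the terminal alkene carbon. The reactant is a xanthate, with the allyl chain on oxygen and a carbon-sulfur double bond at C6. S9 and the terminal carbon C5 are the two ends that meet: S9-C5 forms as a new bond, and O2-C8 breaks in the same step. The atoms O2, C8, C1, C5, S9 and C6 form a ring of six atoms, boat-shaped at the saddle point. Around this ring, C6-O2 rises to a double bond, S9-C6 drops to a single bond, C8-C1 rises to a double bond and C1-C5 drops to a single bond. New in the product are the allyl chain on sulfur, attached through C5, and a carbonyl group at C6 between two sulfur atoms. The numbers of 33 reactions of our own computing, each, as drawn, a [3,3] rearrangement of an O-allylic thiono compound to the S-allylic thiolo compound, drawn as one step, stand together on a card (a summary in numbers, counted over reactions of one class) of this reaction's class; all of them start from an O-allyl xanthate whose allyl part bears no group; where a reaction has more than one path, the card counts the one that passes through a boat-shaped saddle point. All energies here are electronic, at ωB97M-V/def2-TZVP//B3LYP-D3(BJ)/def2-SVP in the gas phase, and a barrier is measured from the minimum at the reactant end of the path. The barriers on the card centre on a median of 30.0 kcal/mol and, for eight of ten, stay between 27.8 kcal/mol and 31.2 kcal/mol. For a member left out, the estimate by the others' median lies 1.2 kcal/mol from its calculated barrier on the mean; it comes within two kcal/mol for 85% of the members. The card's estimate for this reaction, made without it, comes to 29.7 kcal/mol. The calculation on this reaction itself puts the barrier at 30.3 kcal/mol. This barrier lies inside the span in which eight of ten of the card's barriers lie. Estimate and calculation lie 0.6 kcal/mol apart, the estimate too low; on the mean the card errs by 1.2 kcal/mol, so this miss is the smaller. At the saddle point, S9-C5: between 2.58 Å and 2.69 Å in eight of ten of the card's reactions, 2.61 Å by the card's estimate, 2.59 Å in the calculation; O2-C8: between 1.90 Å and 1.93 Å in eight of ten of the card's reactions, 1.91 Å by the card's estimate, 1.90 Å in the calculation.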